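How much does the barrier of this step depend on the level of theory?

Let's start with the drawing: `C1C[N+:7]([O-:1])=[CH:6]C1.FC(F)(F)OC[C:8]#[CH:3]>>FC(F)(F)OC[C:8]1=[CH:3][O:1][N:7]2CCC[C@H:6]21`. On the cyclic partner, O1 sits on N7, and N7 is double-bonded to C6. O1 carries the negative formal charge and N7 the positive one. C6 bears one hydrogen and a ring methylene, and N7 bears a ring methylene too, all within a five-membered ring. On the other partner, C3 is the alkyne end with its one hydrogen. C8, joined to C3 by the triple bond, bears a methylene whose oxygen carries the trifluoromethyl group.

Two bonds form: C6-C8 and O1-C3. C6-N7 drops to a single bond, and C8-C3, triple on the left, is drawn double on the right. The product has two five-membered rings that share N7 and C6.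

The step drawn here, read from left to right, is a 1,3-dipolar cycloaddition of a nitrone to an alkyne.

At the saddle point the reacting atoms form a ring of five atoms. That saddle point and the minima on both sides were optimised at B3LYP-D3(BJ)/def2-SVP, and every other level here is a single point on those structures. Now your question splits in two. What does each change of level do to the barrier? And how high is the barrier at each level?

The setting, unless another is named: electronic energy, B3LYP-D3(BJ)/def2-SVP, the gas phase, with a barrier measured from the separated molecules.

Take the shifts now, beginning with M06-2X/6-311+G(d,p): in electronic energy in the gas phase, the change from B3LYP-D3(BJ)/def2-SVP to M06-2X/6-311+G(d,p)//B3LYP-D3(BJ)/def2-SVP raises the barrier, counted from the separated molecules, by 4.9 kcal/mol. Now for PBE0-D3(BJ)/def2-SVP: in electronic energy in the gas phase, the change from B3LYP-D3(BJ)/def2-SVP to PBE0-D3(BJ)/def2-SVP//B3LYP-D3(BJ)/def2-SVP moves the barrier, counted from the separated molecules, by 0.9 kcal/mol: the two values count as about the same.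

With those shifts in hand, we can turn to the barriers themselves. Level after level on the same structures (the saddle point and the minima on both sides, from B3LYP-D3(BJ)/def2-SVP), the barrier in electronic energy above the separated molecules in the gas phase reads 3.7 kcal/mol at B3LYP-D3(BJ)/def2-SVP, 8.6 kcal/mol at M06-2X/6-311+G(d,p) and 2.8 kcal/mol at PBE0-D3(BJ)/def2-SVP.

Now the reaction energies, taken in the same order of levels. For the level of the geometries, the calculation has a -53.8 kcal/mol reaction energy in electronic energy between the separate, relaxed molecules of the two sides at B3LYP-D3(BJ)/def2-SVP in the gas phase. The single points on those minima come to a -52.4 kcal/mol reaction energy in electronic energy between the separate, relaxed molecules of the two sides at M06-2X/6-311+G(d,p)//B3LYP-D3(BJ)/def2-SVP in the gas phase, and to a -60.5 kcal/mol reaction energy in electronic energy between the separate, relaxed molecules of the two sides at PBE0-D3(BJ)/def2-SVP//B3LYP-D3(BJ)/def2-SVP in the gas phase.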